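Look at the board and begin with what is drawn: `O=C1c2ccc(O)cc2OC[C@@]1(Cc1ccc(O)cc1)[OH:9].CN(C)c1cc[n+:3]([C:7](C)=O)cc1.CC(=O)[O-:8]>>C[C:7](=O)[O:9][C@]1(Cc2ccc(O)cc2)COc2cc(O)ccc2C1=O.CC(=O)[OH:8].CN(C)c1cc[n:3]cc1`. What do you see on the left? The substrate carries a hydroxyl group, O9 bonded to H9, on a ring carbon next to the ketone. The acetyl dimethylaminopyridinium holds its acetyl carbon C7 on the ring nitrogen N3, and that nitrogen bears the positive charge. The acetate brings the negative charge, and one of its oxygens is labelled O8. And on the right? C7 sits on O9 in an ester, the former H9 sits on O8, and N3 is a neutral ring nitrogen. So O9-C7 and H9-O8 form, while C7-N3 and O9-H9 break.

The change drawn is an acyl transfer from an acyl pyridinium ion to an alcohol, with a carboxylate taking the proton.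

The forecaster was given the drawings, the changing bonds, the method and the questions, but no number. How high would you put the barrier? The forecaster pictured a tight ion pair in the gas phase and expected the step to pay partly for disturbing it. It reasoned that charge neutralisation should drive the step forward. It mistakenly credited the dimethylamino group with making the pyridine a competent leaving group; that donor in fact makes it a poorer one than plain pyridine. The forecaster judged that approach to C7 should be hard for a tertiary alcohol's oxygen like O9. It reasoned that the neighbouring ketone should make O9 less nucleophilic and its hydroxyl more acidic. It weighed these points and guessed one figure for the barrier.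

What about the bond to the leaving nitrogen? The forecaster argued that the acylpyridinium bond would be weak and that a tetrahedral-like arrangement would expel the pyridine readily. It expected C7-N3 to be clearly stretched at the saddle point. And the proton? The forecaster reasoned that O9 could not attack effectively in the gas phase without building alkoxide character. It thought acetate would be a strong base in the gas phase. It expected H9 to lie closer to O8 than to O9.

Now to the calculation. The source of both geometries and energies is OrbMol v2 (a neural network potential). The potential was built to copy ωB97M-V with def2-TZVPD. A small network taught on related steps at the potential's target DFT level corrected each electronic energy. The zero is the starting minimum, with gas-phase electronic energy; at the start of the path the molecules form one complex.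

How high does the barrier lie? The climb comes out as a 13.3 kcal/mol barrier. The blind forecast of 12.0 kcal/mol for the barrier was 1.3 kcal/mol too low. For the step as a whole, you have an energy of reaction of -14.9 kcal/mol between the two end minima, the products lying together as one complex. The barrier is counted from one arrangement and conformer of the partners, and a lower one may exist.

Next, the geometry. Bond orders are of Wiberg's kind, from GFN2-xTB. Look at the new bond to the acetyl carbon: the optimised structures have an O9-C7 length of 1.80 Å at the saddle point and O9-C7 at 1.35 Å in the path's last minimum. Its computed bond order gives O9-C7 with a bond order of 0.47 in the transition structure.

Now the bond to N3, where you find C7-N3 of length 1.46 Å in the path's first minimum and C7-N3 at 1.57 Å in the transition structure. The guess of 1.90 Å for C7-N3 turned out 0.33 Å too long. That bond carries C7-N3 with a bond order of 0.75.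

What of H9? On the oxygen it leaves, you see O9-H9 at 1.02 Å at the start of the path and O9-H9 at 1.50 Å at the saddle. The two bonds at H9 show O9-H9 with a bond order of 0.15 and H9-O8 with a bond order of 0.68. On the acetate side, the calculation places H9-O8 at 1.02 Å at the path's end and H9-O8 at 1.04 Å at the saddle. The forecast of 1.12 Å for H9-O8 was 0.08 Å too long. Electronic energies include no zero-point energy, and a hydrogen moves in this step. The drawing leaves out a hydrogen bond from the former H9 to N3, present at the end. The path ends with the pyridine off the carbon, and a shallow adduct in between cannot be ruled out at the reference level.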